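`[F:1][C:8][F:7].CC(C)(F)[C:2]#[CH:3]`

C8-C3 and C8-C2 are the two bonds to be made in `[F:1][C:8][F:7].CC(C)(F)[C:2]#[CH:3]>>CC(C)(F)[C:2]1=[CH:3][C@@:8]1([F:1])[F:7]`, and both start from the same carbon, C8.

The step drawn here, read from left to right, is an addition of a singlet carbene to an alkyne (a cyclopropene forms).

What does each partner bring? The carbene `[F:1][C:8][F:7]` brings C8, which has two bonds, one to F1 and one to F7. The alkyne `[CH:3]#[C:2]C(C)(C)F` brings C3 and C2, joined by a triple bond. C3 is the terminal carbon and bears one hydrogen. C2 bears a carbon that carries two methyl groups and a fluorine atom.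

What has to be broken? No pair of atoms comes apart entirely: the triple bond C3-C2 is drawn as a double bond on the right.

What is new in `CC(C)(F)[C:2]1=[CH:3][C:8]1([F:1])[F:7]`? A three-membered ring of C8, C3 and C2 stands there, with its double bond between C3 and C2 and with F1 and F7 on its saturated carbon, C8.

The geometries come from B3LYP-D3(BJ)/def2-SVP; the barriers, electronic energies in the gas phase, count from the separated molecules. At B3LYP/def2-SVP this step's barrier is 8.6 kcal/mol, at B3LYP-D3(BJ)/def2-SVP 4.8 kcal/mol: a move by -3.8 kcal/mol. The class's own record, 82 steps computed alike: a median move of -4.4 kcal/mol, eight of ten from -5.2 kcal/mol to -3.6 kcal/mol: this step lies inside that span. Take the barrier at B3LYP/def2-SVP of a next step computed alike and add the median of its class; the barrier at B3LYP-D3(BJ)/def2-SVP should lie within 0.8 kcal/mol of that: eight of ten or more of the counted steps lay inside. With nothing added this step's barriers at B3LYP/def2-SVP and at B3LYP-D3(BJ)/def2-SVP lie 3.8 kcal/mol apart; the sum with the median, 4.2 kcal/mol, is 0.6 kcal/mol off, within the allowance. This step does not belong to the 82 steps counted.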